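Let us put the reaction on the board, `C[O:2][C:9](N)(C(N)N)[NH:8][CH2:1]C>>C[O:2][CH2:1]C.[H]/[N:8]=[C:9](\N)C(N)N`, and begin where the forecaster began. The forecaster pictured a single motion around four atoms, in which an alkyl carbon would be handed from a nitrogen to an oxygen. The forecaster reasoned that a small ring of this kind should be costly to reach. It reasoned that a displacement from the front side at a saturated carbon should be costly as well. In the forecaster's view the methoxy oxygen would be a weak nucleophile and the nitrogen would be a poor leaving group. The forecaster thought that the neighbouring amino groups would push the carbon-oxygen bond open and would bring the barrier down somewhat. From this it guessed a barrier of the size it thought typical for alkyl migrations through four centres.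

On geometry, the forecaster expected the migrating carbon to sit between its two partners with both partial bonds long and nearly symmetric. The forecaster expected the bond from the central carbon to oxygen to be stretched as well, helped by the amino groups. The forecaster inferred from such balanced distances that the transition state should be central.

Now we read the structures ourselves. The reactant is `C[O:2][C:9](N)(C(N)N)[NH:8][CH2:1]C`. In it C9 carries the methoxy oxygen O2, an amino group, a diaminomethyl group and the nitrogen N8, and N8 carries the ethyl carbon C1. The products are `C[O:2][CH2:1]C` and `[H]/[N:8]=[C:9](\N)C(N)N`. Between reactant and products, C1-O2 forms. N8-C1 breaks. C9-O2 breaks. C9-N8 rises to a double bond. The four reacting atoms C1, O2, C9 and N8 make a ring of four at the saddle point.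

How long are the three partial bonds in that ring? The calculation gives lengths of 2.26 Å for C1-O2 and 2.20 Å for N8-C1 and 2.40 Å for C9-O2 at the transition state. To ask how much bonding is left in each contact we need a convention: bond orders are Wiberg bond orders in the IAO basis and charges are IAO charges, at B3LYP-D3(BJ)/def2-SVP on the data set's geometries. With it, the calculation gives a bond order of 0.37 for C1-O2 at the transition state and a bond order of 0.37 for N8-C1. For the contact between the central carbon and the oxygen it gives a bond order of 0.10 for C9-O2, and beside it a bond order of 1.50 for C9-N8. On how far each has come: C1-O2 stands at 37% of its change in bond order, and N8-C1 stands at 63% of its change in bond order. For the third bond, C9-O2 stands at 89% of its change in bond order. Over the ring, the three forming and breaking bonds have made 63% of their change in bond order on average. The charges the calculation gives are -0.63 e on O2 and 0.33 e on C9.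

Now we need energies, and a convention for them: what follows is electronic energy at B3LYP-D3/TZVP in the gas phase wherever nothing else is named, with each barrier counted from the reactant as the data set optimised it on its own. The RGD1 data set gives the energies, at B3LYP-D3/TZVP; ours, on the set's geometries, are the bond orders and charges, at B3LYP-D3(BJ)/def2-SVP; the set assigned the saddle point to this reaction with a trained classifier, and it reports no path followed from it at a DFT level. How high is the saddle point? The calculation gives a 78.1 kcal/mol barrier in electronic energy at B3LYP-D3/TZVP in the gas phase (above the reactant as the data set optimised it on its own). For the balance of the two sides it gives a reaction energy of 10.6 kcal/mol in electronic energy at B3LYP-D3/TZVP in the gas phase (between the molecules of the two sides, each as the data set optimised it on its own). For the way back it gives a 67.6 kcal/mol reverse barrier in electronic energy at B3LYP-D3/TZVP in the gas phase (above the separate products, each as the data set optimised it on its own).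

We go through the items one at a time. On the barrier: the blind forecast of 48.0 kcal/mol for the barrier in electronic energy at B3LYP-D3/TZVP in the gas phase (above the reactant as the data set optimised it on its own) lies 30.1 kcal/mol under the calculated value. On the new bond to oxygen: the blind forecast of 2.05 Å for C1-O2 at the transition state is 0.21 Å shorter than the calculated value. On the bond between the central carbon and oxygen: the forecast of 1.95 Å for C9-O2 is 0.45 Å shorter than the calculated value. On the position of the saddle point: the blind forecast that the transition state would be central does not hold: the transition state is late.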